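`Cl[C:3]#[N+:9][O-:6].CC[C:2]#[C:5]C(=O)OC`

Five atoms close up into the ring in which the bonds change: C3, N9 and O6 of `[O-:6][N+:9]#[C:3]Cl`, then C5 and C2 of `CC[C:2]#[C:5]C(=O)OC`. C3 carries the chlorine. In the alkyne, C2 carries the ethyl group and C5 the ester group. C3-C2 forms and O6-C5 forms, and both new bonds stand in the ring of the product `CCc1c(Cl)noc1C(=O)OC`.

The step drawn here, read from left to right, is a 1,3-dipolar cycloaddition of a nitrile oxide to an alkyne.

How high is the climb to the saddle point? Energies are given in electronic energy at ωB97M-V/def2-TZVP//B3LYP-D3(BJ)/def2-SVP in the gas phase, unless something else is named, and a barrier is counted from the separated molecules. For this pair of molecules the calculation gives a barrier in electronic energy above the separated molecules at ωB97M-V/def2-TZVP//B3LYP-D3(BJ)/def2-SVP in the gas phase that comes to 11.0 kcal/mol.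

That count begins at the separated molecules. What does it come to from the other starting point? The same saddle point carries a barrier in electronic energy above the complex of the two partners at ωB97M-V/def2-TZVP//B3LYP-D3(BJ)/def2-SVP in the gas phase that comes to 15.4 kcal/mol.

How far apart do the two starting points lie at the level used for the geometries? Counted from the complex of the two partners the barrier in electronic energy at B3LYP-D3(BJ)/def2-SVP in the gas phase is 7.1 kcal/mol higher than counted from the separated molecules. The depth of the complex is no sharp number here: in a double-zeta basis close partners borrow each other's basis functions, and that lowers both the complex and the transition state by a few kcal/mol against the separated molecules.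

Now the geometries stay as they are and only the energy changes its level. What becomes of the count from the separated molecules? On the geometries optimised at B3LYP-D3(BJ)/def2-SVP, the saddle point's and those of the minima on both sides, the barrier in electronic energy above the separated molecules in the gas phase comes to 6.1 kcal/mol at B3LYP-D3(BJ)/def2-SVP, 10.7 kcal/mol at B3LYP/6-31G(d), 8.9 kcal/mol at PBE0-D3(BJ)/def2-TZVP, 10.8 kcal/mol at ωB97X-D/def2-SVP and 11.0 kcal/mol at ωB97M-V/def2-TZVP.

How large is each step away from the level of the geometries? Taking the levels one at a time, in electronic energy in the gas phase, the change from B3LYP-D3(BJ)/def2-SVP to B3LYP/6-31G(d)//B3LYP-D3(BJ)/def2-SVP raises the barrier, counted from the separated molecules, by 4.6 kcal/mol. For the next one, in electronic energy in the gas phase, the change from B3LYP-D3(BJ)/def2-SVP to PBE0-D3(BJ)/def2-TZVP//B3LYP-D3(BJ)/def2-SVP raises the barrier, counted from the separated molecules, by 2.9 kcal/mol. The third step is of its own size: in electronic energy in the gas phase, the change from B3LYP-D3(BJ)/def2-SVP to ωB97X-D/def2-SVP//B3LYP-D3(BJ)/def2-SVP raises the barrier, counted from the separated molecules, by 4.7 kcal/mol.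

What remains is the medium around the molecules, with two continuum models for each of two solvents. Going from the gas phase to a conductor-like polarizable continuum model of acetonitrile at B3LYP-D3(BJ)/def2-SVP, in electronic energy, raises the barrier, counted from the separated molecules, by 1.5 kcal/mol. With the second model of that solvent, going from the gas phase to the SMD (solvation model based on density) continuum model of acetonitrile at B3LYP-D3(BJ)/def2-SVP, in electronic energy, raises the barrier, counted from the separated molecules, by 1.2 kcal/mol. The other solvent comes next, and going from the gas phase to a conductor-like polarizable continuum model of toluene at B3LYP-D3(BJ)/def2-SVP, in electronic energy, moves the barrier, counted from the separated molecules, by 0.9 kcal/mol, which counts as about the same. With its second model, going from the gas phase to the SMD (solvation model based on density) continuum model of toluene at B3LYP-D3(BJ)/def2-SVP, in electronic energy, raises the barrier, counted from the separated molecules, by 1.2 kcal/mol.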